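What could the forecaster see, and what could it not? It had the two structures and the list of bonds that change. It had no energy, length, charge or bond order from the calculation. The step as drawn is `[H]/[N:1]=[C:6](\O)C[CH2:4][C:7](=O)O>>O=[C:7](O)[NH:1][C:6]1(O)C[CH2:4]1`. On the left stands an open chain. N1 carries a hydrogen and a double bond to C6, and C6 also carries a hydroxyl group. A methylene carbon links C6 to a second methylene carbon, C4, and C4 holds the carboxyl carbon C7. On the right, C7 sits on N1, and C6, C4 and the methylene carbon between them make a three-membered ring. Reading the drawings, C4-C7 breaks, C7-N1 forms, C4-C6 closes the ring, and C6-N1 drops to a single bond. All of this belongs to one step of one molecule, with nothing gained and nothing lost.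

What did the forecaster make of that? The forecaster reasoned that C4-C7 would be costly to break, with no leaving group and no charge stabilization to help. It reasoned that the lone pair on N1 should push toward C7, and that the hydroxyl group should make C6 a mild acceptor for C4, though it was probably mistaken to credit the hydroxyl group, a π donor, rather than the double bond to N1. The forecaster judged that the geometry would be awkward, since C4 would have to reach C6 while its old bond to C7 was only partly broken. The new ring bond was expected to return only part of that cost at the saddle point. The forecaster concluded that these costs would set the barrier, and that the barrier would exceed that of a facile pericyclic process. Both carbon-carbon distances at the saddle point should be long and comparable. The forecaster reasoned that C4-C6 should be the longer of the two, since ring closure would trail the cleavage. The forecaster concluded that bond-making and bond-breaking would be roughly balanced, and that the transition state would be central.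

What has to be known first? How high the climb is. Energies are given in electronic energy at M06-2X/def2-TZVP//B3LYP-D3(BJ)/def2-SVP in the gas phase, unless something else is named, and a barrier is counted from the minimum at the reactant end of the path. The calculation gives a barrier of 84.7 kcal/mol in electronic energy above the minimum at the reactant end of the path at M06-2X/def2-TZVP//B3LYP-D3(BJ)/def2-SVP in the gas phase. The blind forecast of 58.0 kcal/mol for the barrier in electronic energy above the minimum at the reactant end of the path at M06-2X/def2-TZVP//B3LYP-D3(BJ)/def2-SVP in the gas phase lies 26.7 kcal/mol under the calculated value.

And how do the two ends of the path compare? Between them stands a reaction energy of 9.4 kcal/mol in electronic energy between the minima at the two ends of the path at M06-2X/def2-TZVP//B3LYP-D3(BJ)/def2-SVP in the gas phase.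

Is the saddle point a true one? The optimised structure has a single imaginary frequency of 595i cm-1. Now the ring bond, with its final value as the yardstick: the structures have C4-C6 at 1.49 Å at the product end of the path and C4-C6 at 2.20 Å at the transition state. The forecast of 2.20 Å for C4-C6 is exactly the calculated value and counts as a hit.

What about the bond that breaks? Along the path come C4-C7 at 1.51 Å at the reactant end of the path and then C4-C7 at 2.41 Å at the transition state. The forecast of 2.05 Å for C4-C7 is 0.36 Å shorter than the calculated value. The guess that C4-C6 would be longer than C4-C7 at the saddle point does not hold.

And the bond to nitrogen? Here the optimised geometries have C7-N1 at 1.47 Å and C7-N1 at 1.36 Å at the product end of the path.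

Which motion carries the molecule over the saddle point? Of the stretching of the three forming and breaking bonds in the imaginary mode, C4-C7 makes up 80%. Of the stretching of the three forming and breaking bonds in the imaginary mode, C4-C6 makes up 14%. Of the stretching of the three forming and breaking bonds in the imaginary mode, C7-N1 makes up 6%.

Lengths are one measure of a bond, and charges and bond orders are two others. The bond orders are of Wiberg's kind, in the IAO basis and the charges are IAO charges, at B3LYP-D3(BJ)/def2-SVP. Which atoms take up charge on the way to the saddle point? The methylene end of the old bond shows a charge of -0.28 e on C4 at the reactant end of the path and a charge of -0.56 e on C4 at the transition state. The nitrogen shows a charge of -0.50 e on N1 at the reactant end of the path and a charge of -0.33 e on N1 at the transition state.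

How far has each bond come at the saddle point? The three bonds on the forming and breaking lists show a C4-C6 bond order of 0.24, a C7-N1 bond order of 0.86 and a C4-C7 bond order of 0.25. The remaining bond on the list has a C6-N1 bond order of 1.30. For the ring bond, C4-C6 has made 24% of its change in bond order. For the bond to nitrogen, C7-N1 has made 73% of its change in bond order. For the bond that breaks, C4-C7 has made 75% of its change in bond order. The three forming and breaking bonds have made 58% of their change in bond order on average.

Is there a sequence between the two new bonds? Along the path C7-N1 changes before C4-C6. Does the path pause at an intermediate? The path runs in one stage.

What sort of saddle point is this, then? The blind forecast that the transition state would be central holds: this is a central transition state.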